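`CS(=O)(=O)[N:8]=[N+:3]=[N-:6].COC[C:7](C)=[CH2:4]`

Start with what sits on the atoms that are going to react. In the azide, N8 carries a methanesulfonyl group, N3 in the middle bears a formal plus charge, and N6 at the far end bears a formal minus charge. In the alkene, C4 is a methylene end with nothing on it but hydrogens, while C7 carries a methyl group and a methoxymethyl group. Here is the whole step as drawn: `CS(=O)(=O)[N:8]=[N+:3]=[N-:6].COC[C:7](C)=[CH2:4]>>COC[C@:7]1(C)[N:6]=[N:3][N:8](S(C)(=O)=O)[CH2:4]1`. The step drawn here, read from left to right, is a 1,3-dipolar cycloaddition of an azide to an alkene.

Which atom goes to which carbon? You can read that straight off the drawing: N8 ends up on C4, and N6 ends up on C7. So N8-C4 forms and N6-C7 forms, which makes two new bonds. And N3? It gains no new partner; it stays between N8 and N6. What of the alkene carbons? They stay joined to each other, and C4-C7 drops to a single bond. N8-N3 drops to a single bond as well. What does the product look like, then? It holds a ring of five atoms. Walk round it and you meet C7, N6, N3, N8 and C4. The methyl and methoxymethyl groups stay on C7, the sulfonyl group stays on N8, and no atom in the drawn product has a formal charge left.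

Two conventions before we follow the path. Energies are given in electronic energy at B3LYP-D3(BJ)/def2-SVP in the gas phase and a barrier is counted from the complex of the two partners, unless something else is named. Also, the bond orders are of Wiberg's kind, in the IAO basis and the charges are IAO charges.

Now begin at the reactant end. Along the way, the path runs in one stage. Where does the transition state lie? The transition state comes at 40% of the stretch of the path in which the bonds change. How far have the two new bonds come by then? The two forming bonds have made 34% of their change in bond order at the transition state, on average: by that measure (under 40% early, over 60% late) it is early; where it lies on the way, in per cent of the stretch, is another measure. And how high is it? The calculation gives a barrier that comes to 22.2 kcal/mol above the complex of the two partners, in electronic energy at B3LYP-D3(BJ)/def2-SVP in the gas phase. Beside it stands a barrier that comes to 25.4 kcal/mol above the complex of the two partners, in electronic energy at ωB97M-V/def2-TZVP//B3LYP-D3(BJ)/def2-SVP in the gas phase.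

Now keep your eye on N8-C4 and N6-C7. 50% of the way along the stretch of the path in which the bonds change, the electronic energy at B3LYP-D3(BJ)/def2-SVP in the gas phase lies 21.3 kcal/mol above the complex of the two partners; N8-C4 measures 2.08 Å (bond order 0.44), N6-C7 measures 2.06 Å (0.46).

Stay with the same two bonds, N8-C4 and N6-C7. 98% of the way along that stretch, the energy lies at -8.4 kcal/mol; N8-C4 measures 1.58 Å (bond order 0.91), N6-C7 measures 1.60 Å (0.89). From the point at 98% of that stretch the energy has 9.5 kcal/mol yet to fall to the minimum at the product end of the path. The step has a reaction energy of -17.9 kcal/mol between the minima at the two ends of the path, in electronic energy at B3LYP-D3(BJ)/def2-SVP in the gas phase.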